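Study notes on one thiopyran ring opening, drawn with labels: `C[C:2]1(C)[CH:7]=[CH:3][C:4](c2ccccc2F)=[CH:9][S:5]1>>C[C:2](C)=[CH:7]/[CH:3]=[C:4](/c1ccccc1F)[CH:9]=[S:5]`.

At first sight the forecaster reasoned that the two methyl groups on C2 should bring the barrier below that of an unsubstituted ring.

Before going further, here is what the drawing itself has. The reactant holds a six-membered ring of five carbons and one sulfur. C2 is the saturated ring carbon: it carries the two methyl groups and is bonded to S5 and C7. Going around from C7, there is a double bond C7-C3, a single bond C3-C4, a double bond C4-C9 and a single bond S5-C9. A fluorophenyl group stands on C4, with its fluorine on the ring carbon next to the point of attachment. On the right of the arrow the ring is gone. One bond breaks and none forms, so the chain keeps every atom of the ring and runs from C2 to S5. S5-C2 breaks. S5-C9 rises to a double bond, C2-C7 rises to a double bond and C3-C4 rises to a double bond. C7-C3 drops to a single bond and C4-C9 drops to a single bond. The methyl groups stay on C2 and the fluorophenyl group stays on C4.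

The step drawn here, read from left to right, is a six-electron ring opening of a 2H-thiopyran, in which the bond from sulfur to the saturated ring carbon breaks, to an open-chain thiocarbonyl compound with a cis middle double bond.

Now the rest of the forecaster's reasoning. The forecaster judged that the fluorophenyl group would have a small effect on the barrier. The forecaster reasoned that the new carbon-sulfur double bond would be weak next to the single bond given up, so nothing should pull the transition state early. It concluded that the transition state should sit midway along the path, central rather than early or late. A midway position should also set the stretch of S5-C2 at the transition state. The forecaster reasoned that the thiocarbonyl end would be a poor acceptor of the ring electrons (probably a mistaken premise, since a thiocarbonyl group is a good π acceptor), so the barrier should be a bit above that of the oxygen analogue.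

How high is the climb? For the energies, barriers are counted from the reactant at its lowest located minimum; unless something else is named they are given in free energy (low modes after Grimme, 1 atm), in the gas phase, at ωB97M-V/def2-TZVP//B3LYP-D3(BJ)/def2-SVP. For the opening of the ring the calculation arrives at a barrier in free energy (low modes after Grimme, 1 atm) above the reactant at its lowest located minimum at ωB97M-V/def2-TZVP//B3LYP-D3(BJ)/def2-SVP in the gas phase that comes to 29.7 kcal/mol. The blind forecast of 27.0 kcal/mol for the barrier in free energy (low modes after Grimme, 1 atm) above the reactant at its lowest located minimum at ωB97M-V/def2-TZVP//B3LYP-D3(BJ)/def2-SVP in the gas phase came out 2.7 kcal/mol too low. Next comes a reaction energy in free energy (low modes after Grimme, 1 atm) between the separate, relaxed molecules of the two sides at ωB97M-V/def2-TZVP//B3LYP-D3(BJ)/def2-SVP in the gas phase that comes to 16.0 kcal/mol.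

How long is the breaking bond? The optimised structures have S5-C2 measuring 1.86 Å at the reactant end of the path and S5-C2 measuring 2.68 Å at the transition state. On that distance, the forecast of 2.35 Å for S5-C2 came out 0.33 Å too short.

The saddle point itself has a single imaginary frequency of 243i cm-1, and the path has a single stage.

What do the electrons do? By bond order is meant the Wiberg bond order in the IAO basis, by charge the IAO charge, at B3LYP-D3(BJ)/def2-SVP. The two atoms of the breaking bond start with 0.17 e on S5 at the reactant end of the path and -0.01 e on C2. The same pair then shows -0.07 e on S5 at the transition state and 0.13 e on C2. Around the ring the calculation has S5-C2 with a bond order of 0.25, S5-C9 with a bond order of 1.57 and C2-C7 with a bond order of 1.47. In the middle of the chain stand C3-C4 with a bond order of 1.39, C7-C3 with a bond order of 1.37 and C4-C9 with a bond order of 1.32.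

And where on the path does the transition state lie? For the breaking bond, S5-C2 stands at 77% of its change in bond order. The blind forecast that the transition state would be central does not hold: the transition state is late.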